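The reactant `O=[c:7]1[nH:5][n:9][cH:1][nH:2]1` is a five-membered ring built from two carbons and three nitrogens. C7 carries the exocyclic oxygen as a carbonyl group and is flanked by two ring nitrogens, N5 and N2, each bearing a hydrogen. N5 is joined to N9, which has no hydrogen, N9 is joined to C1, and C1 bears the only carbon-bound hydrogen and is joined to N2. The products are two open fragments: `[N+:9](#[CH:1])[NH-:5]` keeps C1, N9 and N5 as a chain with a formal positive charge on N9 and a formal negative charge on N5, and `O=[C:7]=[NH:2]` keeps the oxygen, C7 and N2 as a cumulated chain. Reading one side against the other, C7-N5 breaks and N2-C1 breaks, so the ring is cut at two places and falls into a three-atom fragment and a two-atom fragment with its oxygen. No hydrogen changes its place, and the atoms of each fragment stay bonded throughout. At the saddle point the reacting atoms form a ring of five atoms.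

The saddle point and the minima on both sides of it were optimised at B3LYP-D3(BJ)/def2-SVP in the gas phase, and every other level enters as a single point on those geometries. Two ring bonds are given up and two charged centres are drawn in one product. How high is the barrier for that, and where does the product end of the path lie? As to conventions, what follows is electronic energy at B3LYP-D3(BJ)/def2-SVP in the gas phase wherever nothing else is named, with each barrier counted from the minimum at the reactant end of the path. For the climb the calculation gives an 87.1 kcal/mol barrier in electronic energy above the minimum at the reactant end of the path at B3LYP-D3(BJ)/def2-SVP in the gas phase. For the two fragments against the ring it gives a reaction energy of 65.3 kcal/mol in electronic energy between the minima at the two ends of the path at B3LYP-D3(BJ)/def2-SVP in the gas phase.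

How does the number move when the level changes on the same set of geometries? The nearest change leaves functional and basis set alone and takes away the dispersion term, which yields an 87.2 kcal/mol barrier in electronic energy above the minimum at the reactant end of the path at B3LYP/def2-SVP//B3LYP-D3(BJ)/def2-SVP in the gas phase. According to the calculation, at B3LYP-D3(BJ)/def2-SVP, in electronic energy, the D3(BJ) dispersion term moves the barrier, counted from the minimum at the reactant end of the path, by 0.1 kcal/mol, which counts as about the same. For the two fragments against the ring these single points yield a reaction energy of 63.0 kcal/mol in electronic energy between the minima at the two ends of the path at B3LYP/def2-SVP//B3LYP-D3(BJ)/def2-SVP in the gas phase.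

The next functional comes with another basis set, and the calculation gives a 92.7 kcal/mol barrier in electronic energy above the minimum at the reactant end of the path at M06-2X/def2-TZVP//B3LYP-D3(BJ)/def2-SVP in the gas phase. Against the level of the geometries, going from B3LYP-D3(BJ)/def2-SVP to M06-2X/def2-TZVP//B3LYP-D3(BJ)/def2-SVP, in electronic energy in the gas phase, raises the barrier, counted from the minimum at the reactant end of the path, by 5.5 kcal/mol. The same single points yield a reaction energy of 67.6 kcal/mol in electronic energy between the minima at the two ends of the path at M06-2X/def2-TZVP//B3LYP-D3(BJ)/def2-SVP in the gas phase.

What does the third functional give in that same basis set? The calculation returns a 91.8 kcal/mol barrier in electronic energy above the minimum at the reactant end of the path at ωB97M-V/def2-TZVP//B3LYP-D3(BJ)/def2-SVP in the gas phase. For the fragments it returns a reaction energy of 69.6 kcal/mol in electronic energy between the minima at the two ends of the path at ωB97M-V/def2-TZVP//B3LYP-D3(BJ)/def2-SVP in the gas phase. Measured against the starting level, going from B3LYP-D3(BJ)/def2-SVP to ωB97M-V/def2-TZVP//B3LYP-D3(BJ)/def2-SVP, in electronic energy in the gas phase, raises the barrier, counted from the minimum at the reactant end of the path, by 4.6 kcal/mol.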